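What could the forecaster see, and what not? The forecaster saw the drawn structures, the bonds that change, the level and the medium, and it saw no energy, no length and no charge from the calculation. Drawn with labels on the reacting atoms, the step runs `CC(=O)/[CH:9]=[N+:8](\C)[CH2-:2].C=CC[CH:7]=[CH2:1]>>C=CC[C@H:7]1[CH2:2][N:8](C)[C@H:9](C(C)=O)[CH2:1]1`. As drawn, from left to right, this step is a 1,3-dipolar cycloaddition of an azomethine ylide to an alkene. Partner A is `[CH2-:2]/[N+:8](C)=[CH:9]/C(C)=O`, which bears C2, N8 and C9, and partner B is `C=CC[CH:7]=[CH2:1]`, which bears C1 and C7.

What does the drawing itself offer? N8 bears a methyl group and stands between C2 and C9. C2 is a bare methylene end with the formal negative charge, N8 has the formal positive charge, and C9 carries the acetyl group. In the other molecule C1 is a terminal methylene and C7 carries the allyl group, whose own double bond stays untouched in the drawn product. Two bonds form, C9-C1 and C2-C7, while C1-C7 and N8-C9 each drop to a single bond. The drawn product holds a ring of five atoms with the nitrogen in it. That much is plain from the structures. Three things remain to be known: how high the barrier stands, how long the two contacts are at the transition state, and how much of the change has happened there.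

The forecaster reasoned, probably mistakenly, that C2 carried most of the negative charge, which in such an ylide lies mainly on C9 and the acetyl oxygen. It argued that the acetyl group would pull charge away from C9 and burden that end. It expected C2-C7 to be the tighter contact and C9-C1 the looser one at the transition state. The forecaster reasoned that the alkene of partner B would offer no strong polar acceleration, and it judged the ylide a reactive dipole. It weighed the two and guessed a value for the barrier. The forecaster reasoned that the forming bonds would still be long and the ring only partly organized, so it judged the transition state to be central.

How high is the step, then? An energy needs a stated footing before it means anything: unless something else is named, an energy here is an electronic energy at ωB97M-V/def2-TZVP on geometries from B3LYP-D3(BJ)/def2-SVP in the gas phase and a barrier is counted from the complex of the two partners. For this step the calculation returns a barrier that comes to 7.9 kcal/mol in electronic energy above the complex of the two partners at ωB97M-V/def2-TZVP//B3LYP-D3(BJ)/def2-SVP in the gas phase. The blind forecast of 16.0 kcal/mol for the barrier in electronic energy above the complex of the two partners at ωB97M-V/def2-TZVP//B3LYP-D3(BJ)/def2-SVP in the gas phase proved 8.1 kcal/mol too high.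

Is there a resting point on the way from the complex to the ring? The path has a single stage. And what separates the two ends of that path? The computed answer is a reaction energy that comes to -51.9 kcal/mol in electronic energy between the minima at the two ends of the path at ωB97M-V/def2-TZVP//B3LYP-D3(BJ)/def2-SVP in the gas phase.

A barrier by itself hides what goes into it, so what does each partner pay to be deformed for the meeting? The electronic distortion energy of partner A at B3LYP-D3(BJ)/def2-SVP in the gas phase, 9.4 kcal/mol, is larger than that of partner B, 6.9 kcal/mol. The counterweight to these costs is an electronic interaction energy of -14.9 kcal/mol between the two distorted partners at the transition state at B3LYP-D3(BJ)/def2-SVP in the gas phase. Which frontier orbitals face each other across the closer gap? The gap from the HOMO of partner B to the LUMO of partner A at B3LYP-D3(BJ)/def2-SVP, 5.6 eV, is larger than the gap from the HOMO of partner A to the LUMO of partner B at B3LYP-D3(BJ)/def2-SVP, 5.2 eV.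

Now the geometry of the saddle point, one contact at a time. The optimised structure has C9-C1 measuring 2.45 Å at the transition state. The forecast of 2.40 Å for C9-C1 proved 0.05 Å too short, which counts as a hit. Its partner contact stands at C2-C7 measuring 2.29 Å. The forecast of 2.20 Å for C2-C7 proved 0.09 Å too short, which counts as a hit. What scale should these lengths be read on? The product end supplies one, with C9-C1 measuring 1.56 Å at the product end of the path and C2-C7 measuring 1.56 Å.

A distance still leaves open how much bonding exists, and a second yardstick is needed for that. By bond order is meant the Wiberg bond order in the IAO basis, by charge the IAO charge, at B3LYP-D3(BJ)/def2-SVP. Has charge crossed between the partners by this point? Partner A has given up 0.08 e of charge at the transition state, and partner B has taken up 0.08 e of charge at the transition state. What do the new contacts amount to as bonds? The saddle point has a bond order of 0.26 for C9-C1 at the transition state and a bond order of 0.32 for C2-C7. Two further bonds belong in view, and for these the calculation has a bond order of 1.61 for C1-C7 and a bond order of 1.36 for C2-N8.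

The last question is how far the step has come at its saddle point, counted against both ends of the path. C9-C1 stands at 25% of its change in bond order, and C2-C7 stands at 31% of its change in bond order. The two forming bonds have made 28% of their change in bond order on average. The blind forecast that the transition state would be central does not hold: the transition state is early.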